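How far along its path does the saddle point of this step lie, and where does that place the step among its class and across classes?

At the reactant end of the path, before any bond has started to change, stands the cyclic molecule `COC(=O)OC1=C(C(F)(F)F)CN=NC1`. The reaction as drawn, with its atoms labelled, is `COC(=O)O[C:4]1=[C:8](C(F)(F)F)[CH2:1][N:9]=[N:5][CH2:7]1>>COC(=O)O[C:4]([C:8](C(F)(F)F)=[CH2:1])=[CH2:7].[N:9]#[N:5]`. As drawn, from left to right, this step is a retro-Diels-Alder loss of dinitrogen from a 3,6-dihydropyridazine to a diene.

The reactant has a ring of six atoms. Going round it, one meets C4, C8, C1, N9, N5 and C7, and C7 is bonded back to C4. The ring holds two double bonds: one joins C4 and C8, the other joins N9 and N5. C1 and C7 are ring methylene carbons, each carrying two hydrogens. C1 links C8 to N9, and C7 links C4 to N5. The two nitrogens carry no substituent.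

The substituents stand on the carbon-carbon double bond. C4 bears the oxygen of a methyl carbonate group, and C8 bears a trifluoromethyl group. C7 is thus the methylene carbon next to the oxygen-bearing carbon, and C1 is the methylene carbon next to the carbon with the trifluoromethyl group. The two carbon-nitrogen bonds that are to go are therefore different as drawn, each with its own neighbouring group.

Now the bonds. C1-N9 breaks, and C7-N5 breaks. These are the two bonds that break, and no bond forms between atoms that were unbonded in the reactant. The remaining changes are changes of order. C1-C8 rises to a double bond, and C4-C7 rises to a double bond. C8-C4 drops to a single bond. N5-N9 rises to a triple bond, and the two nitrogens leave as dinitrogen, `N#N`.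

What remains of the ring is the open diene `[CH2:7]=[C:4](OC(=O)OC)[C:8](=[CH2:1])C(F)(F)F`. In it, C1 and C7 are terminal methylene carbons, and a single bond joins C8 and C4. C8 still bears the trifluoromethyl group, and C4 still bears the oxygen of the methyl carbonate group. Neither group has a bond that changes in this step.

Counted from the minimum at the reactant end of the path, the energies are electronic, at B3LYP-D3(BJ)/def2-SVP in the gas phase; how far a bond has come is measured by the share made of its change in Wiberg bond order from end to end of the path. The step has a barrier of 10.3 kcal/mol and a reaction energy of -31.4 kcal/mol. At the saddle point C1-N9 measures 1.79 Å (bond order 0.61) and C7-N5 measures 1.89 Å (bond order 0.55). At the saddle point the two breaking bonds have come 39% of their way on the mean; its class, 274 steps computed alike, has a median of 38%, with eight of ten from 35% to 41%: this step lies inside that span. These steps split at their median reaction energy, -31.5 kcal/mol: the more downhill half has its saddle points at a median of 38%, the other half at 39%: within a point of each other: in this class the two halves do not part; this step is of the less downhill half. The 87 classes computed alike, cut in three by their median reaction energies: in the most downhill third (-107.9 kcal/mol to -31.5 kcal/mol) the classes' saddle points lie at a median of 27%, in the middle third at 39%, in the third at the uphill end (-9.5 kcal/mol to +39.7 kcal/mol) at 51%; this step's class, at -31.5 kcal/mol, is of the first third; for related steps textbooks know this direction, the more downhill the earlier the saddle point, as the Hammond postulate. Eight of ten or more of the steps of this step's class keep within 3 points of its median; allow for as much on a next step of the class.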